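Start with `C[CH-:1]/[NH+:2]=[CH:5]/N.[CH4:8]>>C[CH:1]([NH:2][CH2:5]N)[CH3:8]`: a methyl group and one hydrogen sit on C1, which carries the formal negative charge, and bonded to it stands N2, which carries one hydrogen and the formal positive charge. Across the double bond from N2, C5 bears an amino group and one hydrogen. A class here gathers steps in which the same bonds change; in this step a carbon-carbon bond forms, a carbon-hydrogen bond forms, a carbon-hydrogen bond breaks and a carbon-nitrogen double bond becomes a single bond; its fellow members are steps that start from two molecules, from a public data set, recomputed here. In the steps of one class the same bonds change and the same ones share an atom; the members have at most 10 non-hydrogen atoms.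

The charged molecule, `C[CH-:1]/[NH+:2]=[CH:5]/N`, is an open chain of five non-hydrogen atoms: the methyl carbon, C1, N2, C5 and the amino nitrogen. Its two formal charges stand on neighbouring atoms, and the molecule as a whole is neutral. Its partner is methane, `[CH4:8]`, where C8 bears four hydrogens, H8 among them, and no other group. The C8-H8 bond breaks. C8 joins C1 in a new bond, C1-C8, and H8 joins C5 in a new bond, C5-H8. The C5-N2 double bond drops to a single bond. At the saddle point the reacting atoms C1, N2, C5, H8 and C8 form a ring of five atoms. The product, `C[CH:1]([CH3:8])[NH:2][CH2:5]N`, carries no formal charges: C1 now bears a second methyl group, built on C8, and C5 bears the former H8 as its second hydrogen.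

In this class two molecules meet at the saddle point; level, geometries and harmonic frequencies: B3LYP-D3(BJ)/def2-SVP; ideal gases, 298.15 K, 1 atm each; barriers count from the separated molecules. A Gibbs free energy of activation adds to the electronic barrier the changes in zero-point energy, thermal enthalpy and, times minus the temperature, entropy. This step's barrier: 37.1 kcal/mol in electronic energy, 45.8 kcal/mol in free energy; the correction is +8.7 kcal/mol. Taken alone the entropy term amounts to +10.2 kcal/mol; joining two freely moving molecules into one unit at the saddle point trades translation and rotation for vibration. Over 64 counted steps of the class: a median correction of +9.7 kcal/mol, +8.0 kcal/mol to +11.4 kcal/mol for four in five; this step's correction lies inside that range. With only the electronic barrier of a further step in hand: add 9.7 kcal/mol, keep 1.7 kcal/mol as margin; at least four of five counted steps lay inside. Here: 37.1 kcal/mol plus 9.7 kcal/mol makes 46.8 kcal/mol, against 45.8 kcal/mol computed: 1.0 kcal/mol apart, inside the margin.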